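Every bond stays put across this step, and the start and the end carry the same drawing: `Cn1n[cH:5][c:6]2[c:10](-[c:7]3[cH:9]ccc([c:4]3[Cl:3])NC(=O)c3sc4CNCCc4n3)[cH:2]ccc21`. Reading the labels, C10 sits on the benzene ring of a methylated indazole, C7 sits on a chlorinated phenyl ring, and the bond C10-C7 is the moving part. The phenyl ring also carries an amide beside C4, and that amide leads to a thiazole fused with a saturated nitrogen ring. What happens here is a turn around the bond that joins two aromatic rings, by way of the flat form. Around C10-C7, C4 bears a chlorine, C9 bears a hydrogen, C6 belongs to a fused ring and C2 bears a hydrogen. Both geometries and energies rest on OrbMol v2, a neural network potential. Going through the plane brings C6 past C9 and C2 past C4.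

The forecaster, working from the drawing alone, took the passage of the chlorine on C4 by the hydrogen on C2 as the main cost of the flat form. The other contact, H9 on C9 meeting H5, looked fairly mild to the forecaster, as the pyrazole ring splays H5 outward, though it was not judged free. Some relief was expected from widening the angles at C7 and C10, stretching the connecting bond and bending the rings a little out of plane. The amide nitrogen beside C4 was thought to buttress the chlorine, holding it from bending away and adding a little to the cost. Conjugation gained in the flat form was credited with offsetting only a small part of the strain. With a single large ortho group and three smaller contacts, the forecaster settled on a modest barrier and a quick turn. The minimum was pictured as strongly twisted but short of perpendicular, with some conjugation still favourable.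

Now the calculation. The zero is the starting minimum, with gas-phase electronic energy, save where noted. How tall is the hill? The answer is a climb of 13.9 kcal/mol in electronic energy to the saddle point. The path started from a single starting conformer. How did the forecast do on that figure? The guess for the barrier in electronic energy, 7.5 kcal/mol, proved 6.4 kcal/mol too low. Adding thermal terms at the same saddle point gives a barrier of 14.7 kcal/mol in free energy at 298 K, low modes treated after Grimme. The potential approximates ωB97M-V in def2-TZVPD. Next comes the bookkeeping for the whole step. The end minus the start comes to 0.0 kcal/mol in electronic energy, and the two count as level. The free energy of the step at 298 K comes to 0.1 kcal/mol.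

Then the shape along the path. At the saddle point the angle between the two ring planes comes to 0°; it is about 60° in the first minimum and about 60° in the second minimum. The guess for the twist at the start, 63°, lay about 3° too wide. At the transition state the dihedral angle C6-C10-C7-C4 comes to 180°. Now the atoms that pass each other. At the transition state, where C6 meets C9, H5···H9 is down to 1.70 Å. Where C2 passes C4, the nearest approach is H2···Cl3 at 2.21 Å. Last come the bond and the angle that carry the motion. In the first minimum C10-C7 is 1.49 Å, at the saddle point 1.51 Å, in the second minimum 1.49 Å. The angle C10-C7-C4 reads 128° at the saddle, against 123° in the first minimum and 123° in the second minimum. One note for the margin. A second flat form, C6 beside C4, was left out.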